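The question is which bonds change between which labelled atoms in `O=C(C(F)(F)F)[C:1]1=[C:3](Cl)[C:4](=[O:6])[C:2](=[O:5])[O:9]1>>[O+:5]#[C-:2].O=C(C(F)(F)F)[C:1](=[O:9])[C:3](Cl)=[C:4]=[O:6]`, and how high the barrier of this step is. As drawn, C1 carries a trifluoroacetyl group and C3 carries a chlorine atom. C4 is a ketone carbon bearing O6, and C2 is the carbonyl carbon of a cyclic ester, bearing O5. O9 is the ring oxygen, bonded to both C1 and C2. As drawn, from left to right, this step is a loss of carbon monoxide from a furan-2,3-dione to an alpha-oxoketene.

The reactant `[O:5]=[C:2]1[O:9][C:1](C(=O)C(F)(F)F)=[C:3](Cl)[C:4]1=[O:6]` is a neutral molecule with one five-membered ring, made of four carbons and one oxygen. That ring holds one carbon-carbon double bond and two adjacent carbonyl groups, and the trifluoroacetyl group adds a third carbonyl outside it. Here C1-C3 is the double bond of the ring. Two ring bonds break in this step: O9-C2 and C2-C4. Both belong to C2, so C2 departs with O5 attached and the ring opens to a chain. No bond forms between atoms that were unbonded in the reactant. The departing fragment is carbon monoxide `[C-:2]#[O+:5]`: C2-O5 rises to a triple bond, with a formal negative charge on C2 and a formal positive charge on O5. The other product `[O:6]=[C:4]=[C:3](Cl)[C:1](=[O:9])C(=O)C(F)(F)F` is an open chain. In it O9-C1 rises to a double bond, and C1 is now a ketone carbon bearing the trifluoroacetyl group. C3-C1 drops to a single bond, and C4-C3 rises to a double bond, which gives the ketene unit, with O6 on C4 and the chlorine on C3.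

Gas phase, electronic energies, barriers from the reactant at its lowest located minimum; the geometries come from B3LYP-D3(BJ)/def2-SVP. This step's barrier reads 30.7 kcal/mol at M06-2X/def2-TZVP and 29.1 kcal/mol at ωB97M-V/def2-TZVP, a move by -1.6 kcal/mol. The 219 steps of its class computed alike show -1.0 kcal/mol in the median for that change, eight of ten between -1.5 kcal/mol and -0.4 kcal/mol: this step lies under the lower end of that span. In eight of ten or more of these steps the class's median, added to the barrier at M06-2X/def2-TZVP, gave the barrier at ωB97M-V/def2-TZVP to within 0.6 kcal/mol: on a next step of the class computed alike allow for that much. For this step too the sum came within the allowance: 29.7 kcal/mol, 0.6 kcal/mol from its barrier at ωB97M-V/def2-TZVP.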